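Which bonds change in the step `CC(=O)[CH:7]=[N+:4]=[N-:9].C[C:6](C=O)=[CH2:8]>>CC(=O)[C@H:7]1[N:4]=[N:9][C@@:6](C)(C=O)[CH2:8]1`, and how high is its barrier?

Start with the groups on the reacting atoms. In the diazo compound `CC(=O)[CH:7]=[N+:4]=[N-:9]`, C7 carries one hydrogen and an acetyl group and is bonded to N4, the central nitrogen, which has the formal positive charge. N9 is the terminal nitrogen and has the formal negative charge. In the alkene `C[C:6](C=O)=[CH2:8]`, C6 carries a methyl group and a formyl group, while C8 is a methylene end with two hydrogens.

The chain C7, N4, N9 therefore offers two ends, C7 and N9, and the alkene offers two carbons, C8 and C6. Joining end to end closes a ring. As drawn, the acetyl-bearing carbon bonds to the methylene end, and the terminal nitrogen bonds to the carbon with the methyl and formyl groups.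

The product is `CC(=O)[C@@H:7]1[CH2:8][C@:6](C)(C=O)[N:9]=[N:4]1`. Its ring has five atoms, in the order C7, N4, N9, C6, C8, and every formal charge of the diazo unit has gone. C7-C8 forms and N9-C6 forms, both in the same step. C7-N4 drops to a single bond, and C8-C6 drops to a single bond. In the product ring, N4 and N9 are joined by a double bond.

C7 now carries the hydrogen, the acetyl group, N4 and C8. C6 carries the methyl group, the formyl group, N9 and C8, so it has no hydrogen. Both are stereocentres as drawn. The carbon-oxygen double bonds of the acetyl and formyl groups stand unchanged on both sides of the arrow. At the saddle point, the reacting atoms form a ring of five atoms.

How high is this step?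

Energies are electronic, at B3LYP-D3(BJ)/def2-SVP; the barrier is counted from the complex of the two partners; each number in a solvent rests on single points at the gas-phase geometries and is set against the gas phase; 0.5 kcal/mol or less counts as about the same. The calculation gives the step a barrier of 14.5 kcal/mol in the gas phase. In the conductor-like model acetonitrile raises the barrier by 0.2 kcal/mol and toluene raises it by 0.1 kcal/mol: both count as about the same as in the gas phase. In SMD acetonitrile lowers the barrier by 0.1 kcal/mol and toluene raises it by 0.1 kcal/mol: both count as about the same as in the gas phase. For each solvent the two continuum models, the conductor-like one and SMD, give barriers within 0.5 kcal/mol of each other. The charges are IAO charges. The labelled atoms are C7, N4 and N9 of the diazo compound and C6 and C8 of the alkene: at them C7-C8 and N9-C6 form, C7-N4 and C8-C6 each drop to a single bond, and N4-N9 is drawn double on both sides. The labelled atoms bear 0.24 e less charge, whatever its sign, at the transition state than at the reactant end of the path. In every 100 steps computed alike whose labelled atoms bear over 0.10 e less charge, signs aside, at the transition state, acetonitrile in the conductor-like model lowers the barrier in 31, raises it in 33 and leaves it about the same in 36: this step belongs to the 36 with about the same barrier; in SMD acetonitrile leaves this step's barrier about the same.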